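`N#[C:9][CH-:6][O:3][CH2:1][CH:5]=[CH2:2]`

Two bonds carry this step: C2-C6 forms and C1-O3 breaks. The reactant `N#[C:9][CH-:6][O:3][CH2:1][CH:5]=[CH2:2]` is an anion whose formal charge is drawn on C6, a carbon that bears the cyano group through C9 and is joined through O3 to the allyl unit made of C1, C5 and C2. In the product `N#[C:9][C@H:6]([CH2:2][CH:5]=[CH2:1])[O-:3]` the allyl unit is attached to C6 by its other end, C2, and the formal charge is drawn on O3. Along the way C5-C1 rises to a double bond, and C2-C5 drops to a single bond. At the saddle point the reacting atoms form a ring of five atoms, built from C6, O3, C1, C5 and C2.

The saddle point and the minima on both sides of it were optimised at B3LYP-D3(BJ)/def2-SVP; every other level considered below enters as a single point on those geometries. What remains open is a matter of numbers. How high is the barrier at the level of the geometries? What do the other levels give for the same step? By how much does each of them move the barrier?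

On conventions, barriers are counted from the reactant at its lowest located minimum; unless something else is named they are given in electronic energy, in the gas phase, at B3LYP-D3(BJ)/def2-SVP. For the allyl shift the calculation gives a 5.3 kcal/mol barrier in electronic energy above the reactant at its lowest located minimum at B3LYP-D3(BJ)/def2-SVP in the gas phase. Across the whole set of levels, the calculations show that on the geometries optimised at B3LYP-D3(BJ)/def2-SVP, the saddle point's and those of the minima on both sides, the barrier in electronic energy above the reactant at its lowest located minimum in the gas phase comes to 5.2 kcal/mol at B3LYP-D3(BJ)/def2-TZVP, 6.4 kcal/mol at PBE0-D3(BJ)/def2-SVP, 9.9 kcal/mol at ωB97M-V/def2-SVP, 10.2 kcal/mol at ωB97M-V/def2-TZVP, 9.3 kcal/mol at ωB97X-D/def2-TZVP and 5.3 kcal/mol at B3LYP-D3(BJ)/def2-SVP.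

The energy of the step itself is a separate question. Here the calculation gives a reaction energy of -25.6 kcal/mol in electronic energy between the separate, relaxed molecules of the two sides at B3LYP-D3(BJ)/def2-SVP in the gas phase. With the other basis set and the same functional it gives a reaction energy of -28.0 kcal/mol in electronic energy between the separate, relaxed molecules of the two sides at B3LYP-D3(BJ)/def2-TZVP//B3LYP-D3(BJ)/def2-SVP in the gas phase. The second functional yields a reaction energy of -26.8 kcal/mol in electronic energy between the separate, relaxed molecules of the two sides at PBE0-D3(BJ)/def2-SVP//B3LYP-D3(BJ)/def2-SVP in the gas phase. The third functional yields a reaction energy of -28.1 kcal/mol in electronic energy between the separate, relaxed molecules of the two sides at ωB97M-V/def2-SVP//B3LYP-D3(BJ)/def2-SVP in the gas phase and a reaction energy of -30.2 kcal/mol in electronic energy between the separate, relaxed molecules of the two sides at ωB97M-V/def2-TZVP//B3LYP-D3(BJ)/def2-SVP in the gas phase. The fourth yields a reaction energy of -30.2 kcal/mol in electronic energy between the separate, relaxed molecules of the two sides at ωB97X-D/def2-TZVP//B3LYP-D3(BJ)/def2-SVP in the gas phase.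

There remain the shifts of the barrier against the level of the geometries, taken in the same order. According to the calculation, going from B3LYP-D3(BJ)/def2-SVP to B3LYP-D3(BJ)/def2-TZVP//B3LYP-D3(BJ)/def2-SVP, in electronic energy in the gas phase, moves the barrier, counted from the reactant at its lowest located minimum, by 0.1 kcal/mol, which counts as about the same. For the second functional, going from B3LYP-D3(BJ)/def2-SVP to PBE0-D3(BJ)/def2-SVP//B3LYP-D3(BJ)/def2-SVP, in electronic energy in the gas phase, raises the barrier, counted from the reactant at its lowest located minimum, by 1.1 kcal/mol. For the third functional, going from B3LYP-D3(BJ)/def2-SVP to ωB97M-V/def2-SVP//B3LYP-D3(BJ)/def2-SVP, in electronic energy in the gas phase, raises the barrier, counted from the reactant at its lowest located minimum, by 4.6 kcal/mol. Still with that functional, going from B3LYP-D3(BJ)/def2-SVP to ωB97M-V/def2-TZVP//B3LYP-D3(BJ)/def2-SVP, in electronic energy in the gas phase, raises the barrier, counted from the reactant at its lowest located minimum, by 4.9 kcal/mol. For the fourth functional, going from B3LYP-D3(BJ)/def2-SVP to ωB97X-D/def2-TZVP//B3LYP-D3(BJ)/def2-SVP, in electronic energy in the gas phase, raises the barrier, counted from the reactant at its lowest located minimum, by 4.0 kcal/mol.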